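`CCC[C@:5]1(C)[CH2:6][O:3][C:1]1=O`

Note to self, straight from the drawing: C5 carries a methyl group and a propyl group and is drawn as a stereocentre, its ring neighbour C1 is the carbonyl carbon, and its other ring neighbour C6 is a methylene group bonded to the ring oxygen O3: `CCC[C@:5]1(C)[CH2:6][O:3][C:1]1=O>>CCC[C:5](C)=[C:1]=O.[CH2:6]=[O:3]`. The step drawn here, read from left to right, is a [2+2] cycloreversion of a beta-lactone to a ketene and a carbonyl compound. The lactone ring has four members, three carbons and one oxygen. Two molecules stand on the product side. The ketene `CCC[C:5](C)=[C:1]=O` holds C5 and C1, and formaldehyde `[CH2:6]=[O:3]` holds C6 and O3. Going across, C5-C6 breaks. O3-C1 breaks as well, and the ring is gone. C5-C1 rises to a double bond, which makes C1 the central carbon of the ketene, with a double bond on each side. C6-O3 rises to a double bond. On the product side, C5 has three neighbours and is no stereocentre.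

Reaction energies are differences between the separate, relaxed molecules of the two sides; the energies are electronic, in the gas phase; one set of geometries, optimised at B3LYP-D3(BJ)/def2-SVP, serves both levels. The reaction energy of this step is 34.7 kcal/mol at B3LYP/def2-SVP, 38.7 kcal/mol at B3LYP-D3(BJ)/def2-SVP: the reaction energy shifts by +4.0 kcal/mol. Within the class, over 167 counted steps, the shift has its median at +5.4 kcal/mol; +3.8 kcal/mol to +6.6 kcal/mol holds eight of ten; this step is among those counted and lies inside that span. For a further step in this class, add 5.4 kcal/mol to the value at B3LYP/def2-SVP, and the result estimates its reaction energy at B3LYP-D3(BJ)/def2-SVP, give or take 1.6 kcal/mol, as far as that span reaches from the median; the margin is on the shift between the two levels alone, not on how accurate either level is. This step by the rule: 34.7 kcal/mol plus 5.4 kcal/mol comes to 40.1 kcal/mol, where B3LYP-D3(BJ)/def2-SVP gives 38.7 kcal/mol, 1.4 kcal/mol away, inside the margin.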